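I look at the drawing before anything else: `CC[C:2]#[N+:6][N-:1]C.Fc1ccc([C:8]#[CH:3])cc1>>CC[c:2]1[n:6][n:1](C)[c:8](-c2ccc(F)cc2)[cH:3]1`. C2 carries an ethyl group. N1 carries a methyl group. N6 sits between C2 and N1, with a formal plus charge on N6 and a formal minus charge on N1. C3 carries only a hydrogen. C8 carries the fluorophenyl group. The step drawn here, read from left to right, is a 1,3-dipolar cycloaddition of a nitrile imine to an alkyne. Two new bonds must form, C2-C3 and N1-C8. The new ring has five atoms: C2, N6, N1, C8 and C3.

How high should the climb be? The forecaster reasoned that a nitrile imine is a reactive dipole. It thought the ethyl group on C2 would shift the electronics only a little, and the methyl group on N1 would leave the approach open. The forecaster reasoned that the fluorophenyl group would lower the empty orbital of the alkyne slightly and help the filled orbital of the dipole interact with it. It judged the fluorine a remote group with a small effect. How much energy should the whole step release? The forecaster reasoned that two pi bonds are traded for two sigma bonds. It thought the stable ring of the product would release extra energy on top of that.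

I need an energy now. Barriers are counted from the separated molecules; unless something else is named they are given in electronic energy, in the gas phase, at ωB97M-V/def2-TZVP//B3LYP-D3(BJ)/def2-SVP. The calculation gives a barrier of 5.9 kcal/mol in electronic energy above the separated molecules at ωB97M-V/def2-TZVP//B3LYP-D3(BJ)/def2-SVP in the gas phase. The blind forecast of 12.0 kcal/mol for the barrier in electronic energy above the separated molecules at ωB97M-V/def2-TZVP//B3LYP-D3(BJ)/def2-SVP in the gas phase was 6.1 kcal/mol too high.

I take the kinds of energy one at a time. Zero-point energy comes first, with a barrier of 6.5 kcal/mol in electronic energy with zero-point energy above the separated molecules at ωB97M-V/def2-TZVP//B3LYP-D3(BJ)/def2-SVP in the gas phase. Enthalpy comes next, with a barrier of 6.3 kcal/mol in enthalpy above the separated molecules at ωB97M-V/def2-TZVP//B3LYP-D3(BJ)/def2-SVP in the gas phase. The free energy of activation is the difference in Gibbs free energy between the transition state and the starting molecules, at a stated temperature and standard state. I write down a barrier of 17.4 kcal/mol in free energy (harmonic, 1 atm) above the separated molecules at ωB97M-V/def2-TZVP//B3LYP-D3(BJ)/def2-SVP in the gas phase. Then I change the treatment of the low modes and land on a barrier of 19.1 kcal/mol in free energy (low modes after Grimme, 1 atm) above the separated molecules at ωB97M-V/def2-TZVP//B3LYP-D3(BJ)/def2-SVP in the gas phase. The standard state is the last switch, and it gives a barrier of 15.5 kcal/mol in free energy (harmonic, 1 M) above the separated molecules at ωB97M-V/def2-TZVP//B3LYP-D3(BJ)/def2-SVP in the gas phase. The same switch on the other treatment gives a barrier of 17.2 kcal/mol in free energy (low modes after Grimme, 1 M) above the separated molecules at ωB97M-V/def2-TZVP//B3LYP-D3(BJ)/def2-SVP in the gas phase.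

Now I go to where the step leads. I note a reaction energy of -108.1 kcal/mol in electronic energy between the minima at the two ends of the path at ωB97M-V/def2-TZVP//B3LYP-D3(BJ)/def2-SVP in the gas phase. I also note a reaction energy of -104.1 kcal/mol in electronic energy between the minima at the two ends of the path at B3LYP-D3(BJ)/def2-SVP in the gas phase. I record a reaction energy of -112.5 kcal/mol in electronic energy between the separate, relaxed molecules of the two sides at ωB97M-V/def2-TZVP//B3LYP-D3(BJ)/def2-SVP in the gas phase. The blind forecast of -72.0 kcal/mol for the reaction energy in electronic energy between the separate, relaxed molecules of the two sides at ωB97M-V/def2-TZVP//B3LYP-D3(BJ)/def2-SVP in the gas phase was 40.5 kcal/mol too high.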